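`COc1ccccc1[B@@H-:8](C)[N+:9](C)=[CH2:5]`

H8-C5 is the bond to be made and B8-H8 the bond to be broken in the reaction `COc1ccccc1[B@@H-:8](C)[N+:9](C)=[CH2:5]>>COc1ccccc1[B:8](C)[N:9](C)[CH3:5]`. As drawn, from left to right, this step is a hydride shift from boron to carbon in the Lewis adduct of a borane and an imine. The step starts from the Lewis adduct of the borane and the imine, and the B-N bond stays; the saddle point and the path are computed here for that adduct alone, in the gas phase. In the reactant, B8 carries four groups: H8, a methyl group, N9 and an aryl ring. That ring bears a methoxy group on the carbon next to the one bound to B8. B8 has a formal negative charge, and N9 has the matching formal positive charge. N9 has three partners: B8, a methyl group and C5, to which it is joined by a double bond. C5 is a terminal methylene carbon with two hydrogens of its own and no bond to B8. B8 and C5 are both bonded to N9, so H8 passes between two neighbours of N9. In the product, the former H8 sits on C5 in the new H8-C5 bond, and C5 has become a second methyl group on N9. C5-N9 drops to a single bond. B8 has three bonds, and both B8 and N9 are formally neutral. Both barriers count from the reactant at its lowest located minimum, at B3LYP-D3(BJ)/def2-SVP in the gas phase, with geometries and harmonic frequencies of that level; in this class one molecule passes through the saddle point. Zero-point energy is what a molecule's vibrations keep at absolute zero; a barrier takes in its change from starting point to saddle point. This step's barrier: 29.6 kcal/mol in electronic energy, 28.3 kcal/mol with zero-point energy; the correction is -1.3 kcal/mol. With 108 of the class's steps counted the median correction is -1.4 kcal/mol; four in five range from -1.7 kcal/mol to -0.9 kcal/mol; the step told here lies inside that range. To estimate a further step of this class, take 1.4 kcal/mol off its electronic barrier and expect to be within 0.5 kcal/mol, as for at least four in five counted steps. Here: 29.6 kcal/mol less 1.4 kcal/mol leaves 28.2 kcal/mol, against 28.3 kcal/mol computed: 0.1 kcal/mol apart, inside the margin.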